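`C[N@@H+:5](c1ccc(F)cc1)[BH3-:6].O=[C:4]=[O:3]`

Let us begin with what stands on the board. N5 carries a methyl group, a fluorophenyl ring, the hydrogen H5 and the boron B6, and B6 carries H6 and two further hydrogens. N5 has a formal positive charge and B6 a formal negative one. Facing this pair is carbon dioxide, with C4 in the middle and O3 as one of its two oxygens. We write the step out in full: `C[N@@H+:5](c1ccc(F)cc1)[BH3-:6].O=[C:4]=[O:3]>>C[N:5](c1ccc(F)cc1)[BH2:6].O=[CH:4][OH:3]`.

The step drawn here, read from left to right, is a transfer of two hydrogens from an amine borane to carbon dioxide.

Reading across the arrow, H6 leaves B6 and ends on C4, and H5 leaves N5 and ends on O3. Two bonds form, H6-C4 and H5-O3, and two break, B6-H6 and H5-N5. The formal charges on N5 and B6 are gone on the right, and C4-O3 drops to a single bond.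

The saddle point and the minima on both sides were optimised at B3LYP-D3(BJ)/def2-SVP, and every other level we meet is a single point on those structures. How high does the saddle point stand, and what reaction energy goes with it? How far do these numbers differ from level to level?

Unless the sentence names something else, read every energy as electronic energy at B3LYP-D3(BJ)/def2-SVP in the gas phase and every barrier as measured from the separated molecules.

We start where the structures were found, with a barrier of 15.2 kcal/mol above the separated molecules, in electronic energy at B3LYP-D3(BJ)/def2-SVP in the gas phase. Across the arrow we write a reaction energy that comes to -2.4 kcal/mol between the separate, relaxed molecules of the two sides, in electronic energy at B3LYP-D3(BJ)/def2-SVP in the gas phase.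

Now the single points, one functional after another. The first of them carries a barrier of 22.0 kcal/mol above the separated molecules, in electronic energy at B3LYP/6-31G(d)//B3LYP-D3(BJ)/def2-SVP in the gas phase. Its two sides stand at a reaction energy that comes to -3.1 kcal/mol between the separate, relaxed molecules of the two sides, in electronic energy at B3LYP/6-31G(d)//B3LYP-D3(BJ)/def2-SVP in the gas phase. In electronic energy in the gas phase, the change from B3LYP-D3(BJ)/def2-SVP to B3LYP/6-31G(d)//B3LYP-D3(BJ)/def2-SVP raises the barrier, counted from the separated molecules, by 6.8 kcal/mol.

What do we find with one functional at two basis sets? The first of this pair carries a barrier of 18.7 kcal/mol above the separated molecules, in electronic energy at ωB97X-D/def2-SVP//B3LYP-D3(BJ)/def2-SVP in the gas phase. Beside it we note a reaction energy that comes to -2.0 kcal/mol between the separate, relaxed molecules of the two sides, in electronic energy at ωB97X-D/def2-SVP//B3LYP-D3(BJ)/def2-SVP in the gas phase. In electronic energy in the gas phase, the change from B3LYP-D3(BJ)/def2-SVP to ωB97X-D/def2-SVP//B3LYP-D3(BJ)/def2-SVP raises the barrier, counted from the separated molecules, by 3.5 kcal/mol.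

The second of the pair carries a barrier of 21.6 kcal/mol above the separated molecules, in electronic energy at ωB97X-D/6-311+G(d,p)//B3LYP-D3(BJ)/def2-SVP in the gas phase. Its two sides stand at a reaction energy that comes to -1.2 kcal/mol between the separate, relaxed molecules of the two sides, in electronic energy at ωB97X-D/6-311+G(d,p)//B3LYP-D3(BJ)/def2-SVP in the gas phase. In electronic energy in the gas phase, the change from B3LYP-D3(BJ)/def2-SVP to ωB97X-D/6-311+G(d,p)//B3LYP-D3(BJ)/def2-SVP raises the barrier, counted from the separated molecules, by 6.4 kcal/mol.

One functional remains on our list, and the same structures go in once more. Here we read a barrier of 20.2 kcal/mol above the separated molecules, in electronic energy at M06-2X/6-311+G(d,p)//B3LYP-D3(BJ)/def2-SVP in the gas phase. Across the arrow stands a reaction energy that comes to -4.0 kcal/mol between the separate, relaxed molecules of the two sides, in electronic energy at M06-2X/6-311+G(d,p)//B3LYP-D3(BJ)/def2-SVP in the gas phase. In electronic energy in the gas phase, the change from B3LYP-D3(BJ)/def2-SVP to M06-2X/6-311+G(d,p)//B3LYP-D3(BJ)/def2-SVP raises the barrier, counted from the separated molecules, by 5.0 kcal/mol.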